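On seeing the two structures, the forecaster thought of a cycloaddition in which an azide and an alkyne close a ring through one transition state. To fix the names: partner A is `[N-:4]=[N+:2]=[N:3]c1ccc(F)cc1`, which bears N2, N3 and N4, and partner B is `C[C:1]#[C:7]OC`, which bears C1 and C7. As drawn, N3 carries the fluorophenyl ring and N4 is the free end of the azide chain, with N2 between them. In partner B, C7 carries the methoxy group and C1 carries a methyl group. The product, `CO[c:7]1[c:1](C)[n:4][n:2][n:3]1-c1ccc(F)cc1`, holds a ring of five atoms built from N3, N2, N4, C1 and C7. Two new bonds are needed for it: N3-C7 forms and N4-C1 forms.

The forecaster reasoned that the methoxy group would push electron density into the triple bond and would gather the nucleophilic character on the carbon remote from oxygen. It reasoned that the free end of the azide would be the electrophilic end of the dipole, so that the contact between these two atoms should be the tighter one at the saddle point. The other contact was expected to be the longer one, since the forecaster judged the nitrogen that bears the aryl ring and the carbon that bears oxygen to be the poorer pair of partners.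

For the barrier, the forecaster argued that the bending of the azide and the distortion of the alkyne should make an uncatalysed addition of this kind slow. It thought that the methoxy group would ease the climb somewhat by bringing the frontier orbitals of the two partners nearer to each other, and that the aryl group would help a little further. Counting from the complex of the two partners was expected to add something to the height.

As to the place of the saddle point on the path, the forecaster reasoned that building the ring from a triple bond should release a great deal of energy. The transition state should then lie before the midpoint of bond making, with both contacts still long.

Now the geometry. In the optimised saddle point the reacting atoms form a ring of five atoms, and the structure has a single imaginary frequency of 381i cm-1. The contact at the nitrogen that bears the aryl ring appears as an N3-C7 distance of 2.20 Å at the transition state. On this length, the forecast of 2.35 Å for N3-C7 came out 0.15 Å too long, which counts as a hit. At the free end of the azide the calculation finds an N4-C1 distance of 2.22 Å. The forecast of 2.12 Å for N4-C1 came out 0.10 Å too short, which counts as a hit. Set side by side, N3-C7 at the transition state, 2.20 Å, and N4-C1, 2.22 Å, are about the same. For reference, the closed ring has an N3-C7 distance of 1.37 Å at the product end of the path and an N4-C1 distance of 1.37 Å.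

The next question is how much bonding these distances carry. One convention is needed for it: the charges are IAO charges and the bond orders are of Wiberg's kind, in the IAO basis, at B3LYP-D3(BJ)/def2-SVP. The two contacts show a bond order of 0.24 for N3-C7 at the transition state and a bond order of 0.27 for N4-C1. Within partner B, the triple bond as drawn stands with a bond order of 2.40 for C7-C1. The exchange of charge between the two molecules can be read as well: partner A has taken up 0.03 e of charge at the transition state. Measured against the whole change, on average the two forming bonds stand at 20% of their change in bond order at the transition state. Where the saddle point lies on the path: the blind forecast that the transition state would be early holds: this is an early transition state.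

The energies remain, and they need their convention: the level is ωB97M-V/def2-TZVP//B3LYP-D3(BJ)/def2-SVP in the gas phase and the energies are given in electronic energy, unless something else is named; a barrier is counted from the complex of the two partners. Across the whole step the calculation gives a -70.7 kcal/mol reaction energy in electronic energy between the minima at the two ends of the path at ωB97M-V/def2-TZVP//B3LYP-D3(BJ)/def2-SVP in the gas phase. The climb to the saddle point is a barrier in electronic energy above the complex of the two partners at ωB97M-V/def2-TZVP//B3LYP-D3(BJ)/def2-SVP in the gas phase that comes to 25.1 kcal/mol. As for that height, the blind forecast of 23.0 kcal/mol for the barrier in electronic energy above the complex of the two partners at ωB97M-V/def2-TZVP//B3LYP-D3(BJ)/def2-SVP in the gas phase came out 2.1 kcal/mol too low.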